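Read as drawn, `CC(C)(C)[C:6]#[N+:1][S-:3].[CH:4]#[CH:2]>>CC(C)(C)[c:6]1[n:1][s:3][cH:2][cH:4]1` carries a tert-butyl group on C6 and one hydrogen on each of C4 and C2. As drawn, from left to right, this step is a 1,3-dipolar cycloaddition of a nitrile sulfide to an alkyne. The nitrile sulfide `CC(C)(C)[C:6]#[N+:1][S-:3]` is a chain of three atoms, C6, N1 and S3: C6 is triple-bonded to N1, N1 bears the formal positive charge, and S3 bears the formal negative charge and has no other neighbour. The alkyne `[CH:4]#[CH:2]` is ethyne, with C4 triple-bonded to C2. Two bonds form: C6-C4 joins the carbon end of the nitrile sulfide to the alkyne, and S3-C2 joins its sulfur end to the other alkyne carbon. The product `CC(C)(C)[c:6]1[cH:4][cH:2][s:3][n:1]1` is a neutral five-membered ring in the sequence C6, N1, S3, C2, C4. C6-N1 and C4-C2, each a triple bond on the left, are ring bonds of that product. Every structure stays as optimised in the gas phase; a solvent model changes the energy alone; the zero of every barrier is the separated molecules; all barriers rest on electronic energies from B3LYP-D3(BJ)/def2-SVP. The barrier of this step is 5.6 kcal/mol in the gas phase, 7.2 kcal/mol in a conductor-like polarizable continuum model of toluene; that makes a shift of +1.6 kcal/mol. Looking at all 413 counted steps of this class, the shifts centre on a median of +1.3 kcal/mol, with eight of ten inside +1.0 kcal/mol to +2.0 kcal/mol; this step belongs to those counted and lies within that span. When a further step of the class is taken up, the barrier in the gas phase plus 1.3 kcal/mol serves as the estimate of the one in the conductor-like model of toluene; the margin that goes with the estimate is 0.7 kcal/mol (so far does the span reach from its median); what the margin covers is the shift's spread among the counted steps, not a model's error; with 0.7 kcal/mol of margin on 1.3 kcal/mol, eight cases of ten share the sign of the shift, while its size runs from +1.0 kcal/mol to +2.0 kcal/mol. With this step's own numbers the rule reads 5.6 kcal/mol plus 1.3 kcal/mol, or 6.9 kcal/mol; in the conductor-like model of toluene the calculation finds 7.2 kcal/mol, so that 0.3 kcal/mol lies between the two, inside the margin; with nothing added the gap would be 1.6 kcal/mol.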